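In the reaction `CC/[CH:9]=[CH:5]\[CH:3]=[CH2:7].O=C[CH:2]=[CH2:4]>>CC[C@H:9]1[CH:5]=[CH:3][CH2:7][C@H:2](C=O)[CH2:4]1`, the groups on the reacting atoms can be read directly from the drawing. An ethyl group sits on C9, one terminal carbon of the diene, and the opposite terminus, C7, is a methylene end. The two inner carbons of the diene, C5 and C3, each carry a single hydrogen and no other group. The second molecule is acrolein, the smallest alkene with a formyl group on its double bond. In acrolein, C2 bears the formyl group and C4 is a methylene end. The two molecules join end to end: C7-C2 forms, and C9-C4 forms. Within the diene, C3-C5 rises to a double bond, while C7-C3 and C5-C9 each drop to a single bond. C2-C4 drops to a single bond as well. The reacting atoms form a ring of six atoms at the transition state, which is endo, with formyl as the reference group, and s-cis. The product has a new ring of six carbons, in which C4 stands between C9, now bearing the ethyl group, and C2, now bearing the formyl group; both are stereocentres as drawn. Of this reaction's class 31 reactions are computed by us and summarised on a card (the numbers of one class's reactions, counted together); each is, as drawn, a Diels-Alder reaction; these reactions all pair a 1-substituted open-chain diene with a monosubstituted alkene; of each the card counts the path that puts the dienophile's carbonyl, cyano or nitro group on its double bond endo (under the diene, towards its two inner carbons) and places the carbon that bears it 1,3 to the diene's substituted carbon on the new ring. Energies are electronic energies at ωB97M-V/def2-TZVP//B3LYP-D3(BJ)/def2-SVP in the gas phase; a barrier counts from the separated molecules. The card's barriers: median 18.5 kcal/mol; eight in ten from 14.6 kcal/mol to 22.4 kcal/mol. The card checks itself: one member is left out and estimated by the median of the rest, and so each in turn; the mean miss is 3.6 kcal/mol, and for 10% of the members the estimate comes within two kcal/mol. Made without this reaction, the estimate is 17.6 kcal/mol. The barrier that the calculation finds for this reaction is 20.6 kcal/mol. Among the card's barriers this one lies inside the span that holds eight of ten. The estimate is 3.0 kcal/mol too low; this miss is smaller than the card's mean error, 3.6 kcal/mol. Of the two forming bonds the card counts, in each reaction, the shorter and the longer; at the saddle point, eight of ten of the card's reactions show the shorter forming bond (C9-C4 here) at 2.06 Å to 2.15 Å; estimate 2.11 Å, calculation 2.05 Å; eight of ten of the card's reactions show the longer forming bond (C7-C2 here) at 2.33 Å to 2.52 Å; estimate 2.42 Å, calculation 2.54 Å.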